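`[CH2:2]1[N:3]([C:1](=[O:5])[c:7]2[cH:4]cccc2)[CH2:6]c2[nH]nc(NC(=O)c3ccc(F)cc3)c21`

A pyrazole ring shares one carbon-carbon edge with a second ring of equal size, and that second ring is completed by the methylene carbons C2 and C6 and the nitrogen N3 between them. Here is the whole molecule: `[CH2:2]1[N:3]([C:1](=[O:5])[c:7]2[cH:4]cccc2)[CH2:6]c2[nH]nc(NC(=O)c3ccc(F)cc3)c21`. On N3 sits a benzoyl group: C1 carries O5 and reaches the phenyl ring through C7, with C4 at an ortho position of that ring. On the pyrazole, the carbon beyond the shared edge carries the nitrogen of a second amide, whose carbonyl leads to a para-fluorophenyl ring.

You asked what moves here, and the answer lies at C1-N3, which ties the benzoyl group to the ring. What happens here is a rotation about the carbon-nitrogen bond in a tertiary amide. Look at the neighbours of N3 first: C6 hangs on the shared carbon beside the pyrazole nitrogen bearing hydrogen, while C2 hangs on the shared carbon beside the amide-bearing carbon. Geometries and energies come from the neural network potential OrbMol v2. The drawing leaves some questions open. Which methylene faces O5 at each stage? Does C1-N3 stretch on the way? Does N3 keep its shape? Does the phenyl ring stay still while the carbonyl swings? Do C1-O5 and C1-C7 respond? What does the climb cost, and does the end sit level with the start?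

Begin with the methylene carbons. The side of O5 is held by C6 before the turn and by C2 after the turn. The dihedral angle O5-C1-N3-C2 moves from about 160° through 61° at the transition state to about -5°. The torsion angle O5-C1-N3-C6 is about 5° before the turn, -66° at the saddle point and about -165° after the turn. At the transition state C6 and C2 straddle the carbonyl plane and lean toward O5.

Now take the bond itself. C1-N3 moves from 1.36 Å before the turn to 1.44 Å at the saddle point and to 1.36 Å after the turn. Before the turn the angle sum at N3 is 357°, at the saddle point about 335°, after the turn 357°.

Then look at the atoms around C1. Before the turn C1-O5 is 1.22 Å, at the transition state 1.21 Å, after the turn 1.22 Å. Before the turn C1-C7 is 1.50 Å, at the saddle point 1.49 Å, after the turn 1.50 Å. C1-C7 turns as well on the way. Before the turn the tilt about C1-C7, counted from flat, is about 45°, at the transition state about 0°, after the turn about 50°.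

Last come the energies. Gas-phase electronic energy is meant, measured from the starting minimum. The path takes a climb of 14.9 kcal/mol to the saddle point. The path began from a single initial conformer. The end lies 1.7 kcal/mol above the start, which leaves a return barrier of 13.2 kcal/mol. OrbMol v2 was built to copy ωB97M-V in def2-TZVPD. One last remark concerns the top of the path. Just one of the two paths over the top was calculated.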